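On seeing the structures, the forecaster thought of a four-membered ring that should open in one act. What can be read off the drawing alone? The reactant is `NC1(O)[C:5](=O)[CH2:9][N:3]1[OH:1]`, and the product is `NC(O)([C:5](=O)[OH:1])[N:3]=[CH2:9]`. In the reactant C5 is a ring carbonyl carbon bonded to the methylene carbon C9, C9 is bonded to the ring nitrogen N3, and N3 carries the hydroxyl oxygen O1. In the product the same hydroxyl group sits on C5, which makes an acid group of it, and N3 is doubly bonded to C9. Between the two drawings C5-O1 forms, C5-C9 breaks and O1-N3 breaks. The carbon that bears the amino and hydroxyl groups keeps all its neighbours.

How high did the forecaster expect the barrier to be, and on what grounds? The forecaster reasoned that opening the small ring should help the carbon-carbon bond to break. It reasoned that the nitrogen-oxygen bond should be weak, and that a strong carbon-oxygen bond would replace it. Against this the forecaster argued that a cyclic array would have to be organised, and that the oxygen would add to a carbonyl carbon with no assistance in the gas phase. It thought that two single bonds would have to loosen at once, so it expected these helps only to moderate the barrier.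

What did it expect of the geometry? The forecaster pictured C5-C9 as stretched beyond a normal single bond but not severed. It reasoned that O1-N3 would need less stretching, so it expected the smaller elongation there. The forecaster judged that the transition state would be central.

What has to be known before any bond order can be quoted? One needs the scheme: the charges are IAO charges and the bond orders are of Wiberg's kind, in the IAO basis, at B3LYP-D3(BJ)/def2-SVP on the data set's geometries. Where do the three bonds stand at the saddle point? The calculation gives lengths of 1.75 Å for C5-O1 and 1.85 Å for C5-C9 and 1.92 Å for O1-N3 at the transition state. The reacting atoms there form a ring of four atoms, namely C5, C9, N3 and O1. For the two breaking bonds the calculation gives this comparison: the bond order of C5-C9 at the transition state, 0.55, and that of O1-N3, 0.53, are about the same. The forming bond shows a C5-O1 bond order of 0.51 at the transition state, and the bond between carbon and nitrogen shows a C9-N3 bond order of 1.28. How far has each bond come? C5-O1, C5-C9 and O1-N3 are about equally far along at the transition state, and on average the three forming and breaking bonds stand at 45% of their change in bond order at the transition state. How is the charge spread over the four atoms? The calculation finds C5 with a charge of 0.39 e and O1 with a charge of -0.48 e, and beside them C9 with a charge of -0.25 e and N3 with a charge of -0.10 e.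

Now the energies, and a sceptic asks what convention they follow: the level is B3LYP-D3/TZVP in the gas phase and the energies are given in electronic energy, unless something else is named; a barrier is counted from the reactant as the data set optimised it on its own. The RGD1 data set gives the energies, at B3LYP-D3/TZVP; ours, on the set's geometries, are the bond orders and charges, at B3LYP-D3(BJ)/def2-SVP; the set assigned the saddle point to this reaction with a trained classifier, and it reports no path followed from it at a DFT level. For the forward step the calculation gives a barrier in electronic energy at B3LYP-D3/TZVP in the gas phase (above the reactant as the data set optimised it on its own) that comes to 62.5 kcal/mol. Between the two sides it gives a -53.1 kcal/mol reaction energy in electronic energy at B3LYP-D3/TZVP in the gas phase (between the molecules of the two sides, each as the data set optimised it on its own). The way back has a reverse barrier of 115.5 kcal/mol in electronic energy at B3LYP-D3/TZVP in the gas phase (above the product as the data set optimised it on its own).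

What became of each item? On the carbon-carbon bond: the blind forecast of 1.98 Å for C5-C9 at the transition state came out 0.13 Å too long, which counts as a hit. On the nitrogen-oxygen bond: the forecast of 1.76 Å for O1-N3 came out 0.16 Å too short. On the position of the saddle point: the blind forecast that the transition state would be central holds: the saddle point is central. On the height of the barrier: the blind forecast of 37.0 kcal/mol for the barrier in electronic energy at B3LYP-D3/TZVP in the gas phase (above the reactant as the data set optimised it on its own) came out 25.5 kcal/mol too low.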